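`O=[N+]([O-])[C:9]1=[C:8](C(F)(F)F)[O:6][C:1](=[O:3])[C:7]1=[O:5]`

O6-C1 and C1-C7 are the two bonds that have to break in `O=[N+]([O-])[C:9]1=[C:8](C(F)(F)F)[O:6][C:1](=[O:3])[C:7]1=[O:5]>>[O+:3]#[C-:1].O=[N+]([O-])[C:9]([C:8](C(F)(F)F)=[O:6])=[C:7]=[O:5]`; no bond joins two atoms that stand apart on the left.

As drawn, from left to right, this step is a loss of carbon monoxide from a furan-2,3-dione to an alpha-oxoketene.

What is the molecule on the left? It is `[O:3]=[C:1]1[O:6][C:8](C(F)(F)F)=[C:9]([N+](=O)[O-])[C:7]1=[O:5]`, a five-membered ring of C1, C7, C9, C8 and O6, with O6 as its one ring oxygen. C1 bears O3 and C7 bears O5, each by a double bond outside the ring. C8 and C9 share the ring's carbon-carbon double bond. C8 bears the trifluoromethyl group, and C9 bears the nitro group, drawn with a positive nitrogen and a negative oxygen.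

What leaves the ring? C1 leaves with O3 as carbon monoxide, `[C-:1]#[O+:3]`. Its two atoms are drawn with a triple bond, the negative charge on C1 and the positive charge on O3.

What becomes of the other ring atoms? They form the open chain of the alpha-oxoketene `[O:5]=[C:7]=[C:9]([C:8](=[O:6])C(F)(F)F)[N+](=O)[O-]`. O6-C8 rises to a double bond, which gives a carbonyl group bearing the trifluoromethyl group. C7-C9 rises to a double bond, and C7 stands between O5 and C9 with a double bond to each. C9-C8 drops to a single bond.

The energies are electronic, in the gas phase; the two levels differ in how the energy is computed, not in the structures: the geometries are those of B3LYP-D3(BJ)/def2-SVP; reaction energies are differences between the separate, relaxed molecules of the two sides. For this step the calculation gives a reaction energy of 14.0 kcal/mol at B3LYP-D3(BJ)/def2-SVP and of 7.2 kcal/mol at B3LYP-D3(BJ)/def2-TZVP: a shift of -6.8 kcal/mol. Among the 350 steps counted for this class, shifts run from -7.7 kcal/mol to -6.1 kcal/mol in eight cases of ten, with a median of -6.6 kcal/mol; this step, one of those counted, lies inside that span. As to a further step of the class, take 6.6 kcal/mol off its reaction energy at B3LYP-D3(BJ)/def2-SVP to estimate the one at B3LYP-D3(BJ)/def2-TZVP; 1.1 kcal/mol is the margin (how far that span reaches from its median); the margin tells how well the one level can stand in for the other in this class, not how accurate either is. For this step the rule yields 14.0 kcal/mol less 6.6 kcal/mol, that is 7.4 kcal/mol, where B3LYP-D3(BJ)/def2-TZVP gives 7.2 kcal/mol, a gap of 0.2 kcal/mol, inside the margin.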